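`C[C:4](C[CH:3]=O)=[C:9](N)N>>C[C@:4]1([CH:9](N)N)C[C:3]1=O` is the first reaction and `[H]/N=[C:8]([C:5](C)=N)\[C:7](N)=[N:11]\N>>[H]/N=[C:5](/C)[N:11](N)[C:7](N)=[C:8]=N` is the second reaction.

Which has the higher barrier, the hydrogen shift that closes a cyclopropanone or the shift of an imine carbon from carbon to nitrogen? And how far apart do the two lie in electronic energy and in free energy?

The starting molecule of the first reaction is `C[C:4](C[CH:3]=O)=[C:9](N)N`, an open chain with an aldehyde at one end and a carbon-carbon double bond at the other. C3 is the aldehyde carbon. It carries the carbonyl oxygen and the hydrogen H3. One methylene group links C3 to C4. C4 carries a methyl group and is doubly bonded to C9, and C9 carries two amino groups.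

Four bonds change in this molecule. C3-H3 breaks, which takes the aldehyde hydrogen off its carbon. C9-H3 forms, which puts the same hydrogen on the carbon with the two amino groups. C4-C3 forms between the former aldehyde carbon and the methyl-bearing carbon. C9-C4 drops to a single bond. At the saddle point the reacting atoms C3, H3, C9 and C4 form a ring of four atoms.

The product `C[C@:4]1([CH:9](N)N)C[C:3]1=O` has a ring of three carbon atoms that the starting molecule lacks. Its members are C4, C3 and the methylene carbon between them. C3 keeps its oxygen and is now the carbonyl carbon of a cyclopropanone. C4 has four different carbon neighbours, namely the methyl group, the methylene carbon, C3 and C9, and it is drawn as a stereocentre. C9 holds the former H3 and its two amino groups, so a diaminomethyl group hangs on the ring.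

The starting molecule of the second reaction is `[H]/N=[C:8]([C:5](C)=N)\[C:7](N)=[N:11]\N`, a chain of carbon and nitrogen with no oxygen in it. C8 stands in the middle as an imine carbon, doubly bonded to a nitrogen that carries one hydrogen. On one side C8 is bonded to C5, a second imine carbon that carries a methyl group. On the other side C8 is bonded to C7. C7 carries an amino group and is doubly bonded to N11, and N11 carries an amino group of its own.

Here too four bonds change. C8-C5 breaks, which frees the methyl-bearing imine carbon from the central carbon. C5-N11 forms, which attaches that carbon to the nitrogen. C7-N11 drops to a single bond. C7-C8 rises to a double bond. C5 leaves C8 and arrives at N11, two atoms that are each bonded to C7. At the saddle point the reacting atoms C5, N11, C7 and C8 form a ring of four atoms.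

The product `[H]/N=[C:5](/C)[N:11](N)[C:7](N)=[C:8]=N` is again an open chain. N11 now has three single bonds, to C5, to C7 and to its amino nitrogen. C8 has two double bonds side by side, one to C7 and one to its nitrogen, a cumulated pair that the starting molecule lacks. C5 keeps its methyl group and its own imine nitrogen throughout.

The drawings show where the two are alike. Each has four reacting atoms, and each moves one atom from an old partner to a new one while a double bond between two of the other reacting atoms is given up. They also part in several ways. In the first reaction two bonds form and one breaks, and a ring closes. In the second reaction one bond forms and one breaks, and the chain stays open. The travelling atom is a hydrogen in one case and a carbon with its substituents in the other. Read off the drawings, in the first reaction a hydrogen is among the atoms whose bonds form or break, in the second reaction none is; both start from one molecule and end as one.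

Each barrier is counted from the minimum at the reactant end of the path; all stand at ωB97M-V/def2-TZVP on geometries from B3LYP-D3(BJ)/def2-SVP in the gas phase.

A frequency calculation at B3LYP-D3(BJ)/def2-SVP gives the zero-point and thermal terms; the temperature is 298.15 K.

For the first reaction, in kcal/mol: 66.8 in electronic energy, 63.9 with zero-point energy, 63.3 as an enthalpy, 65.8 as a free energy (harmonic, 1 atm), 64.9 as a free energy (low modes after Grimme, 1 M).

The second reaction's barrier in kcal/mol: electronic energy 65.9; with zero-point energy 62.7; enthalpy 63.0; free energy (harmonic, 1 atm) 62.9; free energy (low modes after Grimme, 1 M) 62.6.

From 1 atm to 1 M neither free-energy barrier moves: in each reaction one species becomes one saddle point.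

What is left of the last step once the standard state is set aside, about -0.9 in the first reaction and about -0.4 kcal/mol in the second, is the low modes' treatment after Grimme.

For the aldehyde whose hydrogen goes over to the diamino carbon, the first reaction's zero-point step, -2.9 kcal/mol, lies between the first and the last tenth of the 830 reactions from one molecule, where a hydrogen goes from carbon to carbon: median -3.7, first and last tenth -5.2 and -2.7 kcal/mol.

Where the imine carbon passes from its carbon neighbour to the nitrogen, among the 2,894 reactions from one molecule with no hydrogen among the atoms whose bonds form or break, whose changing bonds close a ring of four, the zero-point step has a median of -1.9 and its first and last tenth at -3.3 and -0.8 kcal/mol: the second reaction's, -3.2 kcal/mol, lies between these two tenths.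

Set the hydrogen shift beside the carbon shift: adding zero-point energy moves the first reaction's barrier by -2.9 and the second's by -3.2 kcal/mol: about the same step in both.

The drawing of the aldehyde has ten bonds to hydrogen: three in the methyl group, two in the methylene group, one at the aldehyde carbon and four in the amino groups. The drawing of the nitrogen chain has nine: three in the methyl group, one on each of the two imine nitrogens and four in the amino groups. C3-H3 is the bond to hydrogen that breaks, and above 2,500 cm-1 the first reaction has ten modes in the reactant and nine at the saddle point, the second nine and nine; in both the first count equals the number of bonds to hydrogen atoms; in the first reaction one bond to hydrogen breaks, C3-H3, and one such mode is missing at the saddle point; in the second reaction none breaks and none is missing.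

Computed for the two molecules, of the two zero-point steps the modes above 2,500 cm-1 give -3.9 in the first reaction and -0.2 kcal/mol in the second, 3.7 kcal/mol apart, the lower in the first reaction; all other modes together give +1.0 in the first and -3.0 kcal/mol in the second.

In the carbon shift all nine bonds to hydrogen stand on each side of the drawing; in the second reaction no such mode is missing, and all other modes together take 3.0 kcal/mol.

Hydrogen shift and carbon shift make a pair, and in 79 of 100 pairs of this kind the zero-point step is the lower where a hydrogen is among the atoms whose bonds form or break; in this pair the two steps are about the same.

Back to the opening question of ring closure against migration: the two barriers, within 1.0 kcal/mol of each other in electronic energy, lie 2.3 kcal/mol apart in free energy (low modes after Grimme, 1 M), the first reaction's the higher.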